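`C/[N+:6]([CH2-:4])=[CH:9]/[C:2](C)=O.C[CH:5]=[CH2:8]`

Two new bonds have to be made here, C9-C8 and C4-C5, and the drawing marks no bond that breaks. Let us write the whole step on the board: `C/[N+:6]([CH2-:4])=[CH:9]/[C:2](C)=O.C[CH:5]=[CH2:8]>>C[N:6]1[CH2:4][C@@H:5](C)[CH2:8][C@H:9]1[C:2](C)=O`. On the left we have `[CH2-:4]/[N+:6](C)=[CH:9]\[C:2](C)=O`, whose carbon C4 is a methylene end with the formal negative charge. N6 carries the formal positive charge and a methyl group, and C9 carries a carbonyl group through C2. Next to it we put the alkene `[CH2:8]=[CH:5]C`, with a methyl group on C5 and two hydrogens on C8.

As drawn, from left to right, this step is a 1,3-dipolar cycloaddition of an azomethine ylide to an alkene.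

We can read the pairing straight off the labels: C4 and C9 are the two ends of the dipole, with N6 as its middle atom, while C5 and C8 are the two ends of the double bond of the alkene. C4 goes to C5, and C9 goes to C8. On the right we have `C[C:2](=O)[C@@H:9]1[CH2:8][C@H:5](C)[CH2:4][N:6]1C`, a five-membered ring holding one nitrogen. Walking round that ring from N6, we meet C4, C5, C8 and C9, and then we are back at N6. The methyl groups stay on N6 and C5, and the carbonyl group stays on C9.

The path we follow is the exo one, with the methyl group on the alkene as the reference group, and it is s-cis at the carbonyl group on C9. For the numbers to come, unless something else is named, an energy here is an electronic energy at B3LYP-D3(BJ)/def2-SVP in the gas phase and a barrier is counted from the complex of the two partners. Also, by bond order is meant the Wiberg bond order in the IAO basis. In the drawing, C8-C5 drops to a single bond, and so does N6-C9.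

How far apart do C9 and C8 stand, and C4 and C5, near the start of the stretch? 2% into the stretch of the path in which the bonds change, the electronic energy at B3LYP-D3(BJ)/def2-SVP in the gas phase stands at 2.7 kcal/mol above the complex of the two partners; C9-C8 is 2.83 Å long (bond order 0.06), C4-C5 is 2.74 Å long (0.07).

Where does the transition state lie? The transition state comes at 39% of the stretch of the path in which the bonds change.

How high does it stand? The calculation gives an 8.0 kcal/mol barrier at B3LYP-D3(BJ)/def2-SVP in the gas phase, in electronic energy, above the complex of the two partners. Beside it we write a 10.3 kcal/mol barrier at ωB97M-V/def2-TZVP//B3LYP-D3(BJ)/def2-SVP in the gas phase, in electronic energy, above the complex of the two partners.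

And how far have the bond changes come at that saddle point? Judged by how far the bond changes have come at the transition state, 30% on average (under 40% early, over 60% late), the transition state is early; the per cent of the stretch says where it lies on the way, which is another measure. In the calculation, the path runs in one stage.

Now we return to C9-C8 and C4-C5. What lengths and bond orders do they have at the close of the stretch? 100% into the stretch of the path in which the bonds change, the electronic energy at B3LYP-D3(BJ)/def2-SVP in the gas phase stands at 31.3 kcal/mol below the complex of the two partners; C9-C8 is 1.74 Å long (bond order 0.87), C4-C5 is 1.58 Å long (0.96).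

The path goes on beyond the point at 100% of that stretch: the energy there is still 8.0 kcal/mol above the minimum at the product end of the path. For the whole step, the calculation arrives at a reaction energy of -39.3 kcal/mol at B3LYP-D3(BJ)/def2-SVP in the gas phase, in electronic energy, between the minima at the two ends of the path.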